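`CC(C)(C)O[C:7]1=[CH:5][CH:9]=[CH:4][CH2:6][S:2]1`

The oxygen of the tert-butoxy group sits on C7, which is bonded to S2 on one side and joined by a double bond to C5 on the other. S2 carries C6 as its second neighbour, and C6 is a saturated methylene carbon next to C4. The reactant is a six-membered ring holding one sulfur atom. The step as drawn is `CC(C)(C)O[C:7]1=[CH:5][CH:9]=[CH:4][CH2:6][S:2]1>>CC(C)(C)O[C:7](/[CH:5]=[CH:9]\[CH:4]=[CH2:6])=[S:2]`.

As drawn, from left to right, this step is a six-electron ring opening of a 2H-thiopyran, in which the bond from sulfur to the saturated ring carbon breaks, to an open-chain thiocarbonyl compound with a cis middle double bond. In the drawing, S2-C7 rises to a double bond and C5-C7 drops to a single bond. At the other end of the chain, C6-C4 rises to a double bond and C4-C9 drops to a single bond, while C9-C5 rises to a double bond. The tert-butoxy group stays on C7 throughout.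

The forecaster reasoned that a carbon-sulfur single bond is traded here for a weak pi bond to sulfur, and it expected the opening to be uphill. The forecaster argued that poor overlap between carbon and sulfur would weaken that pi bond. It expected donation from the alkoxy group and the extended conjugated chain to offset some of the penalty. The forecaster reasoned that the long, polarizable carbon-sulfur bond would require greater distortion than in an oxygen analogue. It also thought that the developing thiocarbonyl would be less stabilizing. The alkoxy group on C7 should ease the process somewhat.

Unless something else is named, barriers are counted from the reactant at its lowest located minimum and given in electronic energy, in the gas phase, at ωB97M-V/def2-TZVP//B3LYP-D3(BJ)/def2-SVP. For the climb to the saddle point, the calculation finds a barrier of 27.4 kcal/mol in electronic energy above the reactant at its lowest located minimum at ωB97M-V/def2-TZVP//B3LYP-D3(BJ)/def2-SVP in the gas phase. On the height of that climb, the blind forecast of 29.0 kcal/mol for the barrier in electronic energy above the reactant at its lowest located minimum at ωB97M-V/def2-TZVP//B3LYP-D3(BJ)/def2-SVP in the gas phase turned out 1.6 kcal/mol too high, which counts as a hit.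

The next question is how this number depends on the level of theory. Level after level on the same structures (the saddle point and the minima on both sides, from B3LYP-D3(BJ)/def2-SVP), the barrier in electronic energy above the reactant at its lowest located minimum in the gas phase reads 19.7 kcal/mol at B3LYP-D3(BJ)/def2-SVP, 24.6 kcal/mol at PBE0-D3(BJ)/def2-TZVP, 25.7 kcal/mol at ωB97X-D/6-311+G(d,p), 26.9 kcal/mol at ωB97X-D/def2-TZVP and 27.4 kcal/mol at ωB97M-V/def2-TZVP. Counted against the level of the geometries themselves, going from B3LYP-D3(BJ)/def2-SVP to PBE0-D3(BJ)/def2-TZVP//B3LYP-D3(BJ)/def2-SVP, in electronic energy in the gas phase, raises the barrier, counted from the reactant at its lowest located minimum, by 4.9 kcal/mol. In the same comparison, going from B3LYP-D3(BJ)/def2-SVP to ωB97X-D/6-311+G(d,p)//B3LYP-D3(BJ)/def2-SVP, in electronic energy in the gas phase, raises the barrier, counted from the reactant at its lowest located minimum, by 6.0 kcal/mol. Likewise, going from B3LYP-D3(BJ)/def2-SVP to ωB97X-D/def2-TZVP//B3LYP-D3(BJ)/def2-SVP, in electronic energy in the gas phase, raises the barrier, counted from the reactant at its lowest located minimum, by 7.2 kcal/mol.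

Continuum solvent comes last. Beginning with toluene, going from the gas phase to a conductor-like polarizable continuum model of toluene at B3LYP-D3(BJ)/def2-SVP, in electronic energy, moves the barrier, counted from the reactant at its lowest located minimum, by 0.3 kcal/mol: the two values count as about the same. With the second model, going from the gas phase to the SMD (solvation model based on density) continuum model of toluene at B3LYP-D3(BJ)/def2-SVP, in electronic energy, moves the barrier, counted from the reactant at its lowest located minimum, by 0.4 kcal/mol: the two values count as about the same. Turning to acetonitrile, going from the gas phase to a conductor-like polarizable continuum model of acetonitrile at B3LYP-D3(BJ)/def2-SVP, in electronic energy, moves the barrier, counted from the reactant at its lowest located minimum, by 0.5 kcal/mol: the two values count as about the same. Then, going from the gas phase to the SMD (solvation model based on density) continuum model of acetonitrile at B3LYP-D3(BJ)/def2-SVP, in electronic energy, moves the barrier, counted from the reactant at its lowest located minimum, by 0.8 kcal/mol: the two values count as about the same.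

The step leads to the open-chain thiocarbonyl compound. The path shows a reaction energy that comes to 10.0 kcal/mol in electronic energy between the minima at the two ends of the path at B3LYP-D3(BJ)/def2-SVP in the gas phase. Its counterpart is a reaction energy that comes to 15.7 kcal/mol in electronic energy between the minima at the two ends of the path at ωB97M-V/def2-TZVP//B3LYP-D3(BJ)/def2-SVP in the gas phase. The calculation also has a reaction energy that comes to 7.5 kcal/mol in electronic energy between the reactant and the product, each at its lowest located minimum at ωB97M-V/def2-TZVP//B3LYP-D3(BJ)/def2-SVP in the gas phase. The blind forecast of 9.0 kcal/mol for the reaction energy in electronic energy between the reactant and the product, each at its lowest located minimum at ωB97M-V/def2-TZVP//B3LYP-D3(BJ)/def2-SVP in the gas phase turned out 1.5 kcal/mol too high, which counts as a hit.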